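The cyclopropyl member: `CC(C)/[CH:2]=[S+:1]/[O-:3].C[C:5](C1CC1)=[CH2:4]>>CC(C)[C@@H:2]1[S:1][O:3][C@:5](C)(C2CC2)[CH2:4]1`

The 2-furyl member: `CC(C)/[CH:2]=[S+:1]/[O-:3].C[C:5](c1ccco1)=[CH2:4]>>CC(C)[C@@H:2]1[S:1][O:3][C@:5](C)(c2ccco2)[CH2:4]1`

The two reactions shown share their class: either one, taken from left to right as drawn, is a 1,3-dipolar cycloaddition of a sulfine (a thiocarbonyl oxide) to an alkene.

The one change between the two structures is the group on C5: the cyclopropyl member carries a cyclopropyl group there, the 2-furyl member a 2-furyl group. On the left-hand side of each reaction stand two molecules. One is the sulfine, identical in both members, with C2 double-bonded to S1 and S1 bonded to O3; S1 carries a positive formal charge and O3 a negative one. The other is the alkene, with its methylene end C4 double-bonded to C5. On the right-hand side of each reaction stands one molecule, with a new five-membered ring made up of C2, S1, O3, C5 and C4, and with no formal charges. In both reactions, C2-C4 forms and O3-C5 forms. C2-S1 drops to a single bond, and C4-C5 drops to a single bond. The changed group sits directly on C5, an atom whose bonds change, on both sides: on the left-hand side C5 is an alkene carbon, and on the right-hand side it is a ring carbon bonded to O3 and C4, with the group outside the new ring.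

At neither level is a structure relaxed again: reactants and products stand as optimised at B3LYP-D3(BJ)/def2-SVP; lower means further towards the negative; at 1.0 kcal/mol or less apart, two reaction energies are too close to call; one definition serves both members: right-hand side less left-hand side, taken between the separate, relaxed molecules of the two sides; gas phase and electronic energy are common to the four reaction energies.

The reaction energies at B3LYP-D3(BJ)/def2-SVP are -47.6 kcal/mol (the cyclopropyl member) and -41.2 kcal/mol (the 2-furyl member): a difference of 6.4 kcal/mol, and the cyclopropyl member lies lower.

The cyclopropyl member has a reaction energy of -39.0 kcal/mol at ωB97M-V/def2-TZVP, the 2-furyl member one of -34.0 kcal/mol: the cyclopropyl member is lower in reaction energy by 5.0 kcal/mol.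

On paper, the 2-furyl member's reaction forwards and the cyclopropyl member's backwards add up to an exchange, whose energy is the 2-furyl member's reaction energy less the cyclopropyl member's.

On going from B3LYP-D3(BJ)/def2-SVP to ωB97M-V/def2-TZVP the reaction energy of the cyclopropyl member shifts by +8.6 kcal/mol, the one of the 2-furyl member by +7.2 kcal/mol; the difference between the two changes by 1.4 kcal/mol, from +6.4 kcal/mol to +5.0 kcal/mol.

The count for this class covers 480 pairs built from 376 reactions: a reaction energy shifts by 8.2 kcal/mol in the median, a difference by 0.8 kcal/mol (sizes only); eight in ten differences change by 1.7 kcal/mol at most; 374 pairs can be ranked at B3LYP-D3(BJ)/def2-SVP, and at ωB97M-V/def2-TZVP the ranking is unchanged in 318, reversed in 3 and lost, as too close, in 53; this pair was itself counted.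

For one more pair from the class, the difference at B3LYP-D3(BJ)/def2-SVP is kept as the estimate at ωB97M-V/def2-TZVP, with 1.7 kcal/mol either way covering eight cases out of ten; the ranking is kept in 318 of 374 ranked pairs; single reaction energies are shifted at least twice as much, 8.2 kcal/mol against 0.8 kcal/mol in the median; whether either level is right in itself, these counts do not say.

This pair's own difference changes by 1.4 kcal/mol between the two settings, within the rule's 1.7 kcal/mol; the ranking is the same both times: the cyclopropyl member lies lower at B3LYP-D3(BJ)/def2-SVP and at ωB97M-V/def2-TZVP.

How often such an estimate holds was counted on some computed cases of the class; for further cases it may hold less often.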